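`[n:4]1[c:5]([c:3]2c([nH]cc2[C:6]#N)nc1OC)-[c:7]1[cH:9]cc(F)c[c:1]1[CH3:8]`

I start at the bond C7-C5, the single link that moves. I look at the whole molecule. `[n:4]1[c:5]([c:3]2c([nH]cc2[C:6]#N)nc1OC)-[c:7]1[cH:9]cc(F)c[c:1]1[CH3:8]`. C7 sits in a benzene ring. That ring carries a methyl group on C1 and a fluorine opposite C7. C5 sits in a six-membered ring with a pair of nitrogens, and a methoxy group hangs on the carbon between them. A five-membered ring with a nitrogen bearing hydrogen is fused to that six-membered ring at C3. It also carries a nitrile, and C6 is the nitrile carbon. The motion is a rotation around the bond linking two aromatic rings, through the flat form. I want numbers for this turn. Energies and geometries were computed with a neural network potential, OrbMol v2. Now I read the edges. Of the four atoms beside the axis, C1 bears a methyl group, C9 bears a hydrogen, C3 belongs to a fused ring and N4 is bare. Going through the plane brings C1 past N4 and C9 past C3. Only this passage was computed, not the one that brings C1 past C3. I have questions now. How far do the ring planes lean from each other at the start? How near does a methyl hydrogen come as it sweeps by N4? What does H9 meet on the other edge? Does the bond C7-C5 stretch? Does the angle at C5 open? How tall is the barrier, and where does the end sit? The potential imitates ωB97M-V with def2-TZVPD. I take the shape first. The angle between the two ring planes goes from about 50° in the starting form to 0° at the top of the barrier and to about 50° in the final form. At the top of the barrier the torsion C1-C7-C5-C3 comes to 180°. Where C1 passes N4, the nearest approach is H8···N4 at 2.48 Å. On the edge where C9 faces C3, the closest contact at the top of the barrier is H9···C6 at 2.06 Å. The angle C7-C5-C3 moves from 122° in the starting form to 127° at the top of the barrier and to 122° in the final form. At the top of the barrier C7-C5 stands at 1.49 Å; it is 1.48 Å in the starting form and 1.48 Å in the final form. Now the energies. Counting starts at the starting minimum, with gas-phase electronic energy. The path crosses a saddle point 7.4 kcal/mol above the start. The barrier rests on one initial conformer. The end lies at 0.0 kcal/mol against the start, which counts as level.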